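`Cl[C:1]#[N+:7][O-:2].C[C:8](C)=[CH2:9]>>C[C:8]1(C)[O:2][N:7]=[C:1](Cl)[CH2:9]1`

`[CH:1]#[N+:7][O-:2].C[C:8](C)=[CH2:9]>>C[C:8]1(C)[O:2][N:7]=[CH:1][CH2:9]1`

Taken from left to right as drawn, the one reaction is a 1,3-dipolar cycloaddition of a nitrile oxide to an alkene and so is the other.

One change separates the two structures: the chloro member has a chlorine on C1 where the hydrogen member has a hydrogen. Each left-hand side holds two molecules: a nitrile oxide, its atoms in the row C1, N7, O2, with a positive charge on N7 and a negative charge on O2, and an alkene with C8 doubly bonded to the methylene end C9 and two methyl groups on C8. Each right-hand side holds one uncharged molecule with a ring of five atoms: C1, N7, O2, C8, C9. New on that side are the bonds C1-C9 and O2-C8. C1-N7 is triple on the left and double on the right, and C9-C8 drops to a single bond. In each member the changed group sits directly on C1, an atom whose bonds change, on both sides of the reaction.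

Reactants and products keep their gas-phase structures, and the solvent model is applied to these in a single-point calculation; for both members the reaction energy is taken between the separate, relaxed molecules of the two sides, right-hand side less left-hand side; the reaction energies compared are electronic ones, from the single level B3LYP-D3(BJ)/def2-SVP; lower means further towards the negative; at 1.0 kcal/mol or less apart, two reaction energies are too close to call.

The chloro member has a reaction energy of -56.2 kcal/mol in the gas phase, the hydrogen member one of -45.0 kcal/mol, so that the chloro member lies 11.2 kcal/mol lower.

In a conductor-like polarizable continuum model of toluene the chloro member shows a reaction energy of -56.9 kcal/mol, the hydrogen member one of -45.2 kcal/mol; the difference comes to 11.7 kcal/mol, and the lower value belongs to the chloro member.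

Run the hydrogen member's reaction forwards and the chloro member's backwards, on paper: the energy of that exchange is the hydrogen member's reaction energy less the chloro member's.

As the medium changes, the chloro member's reaction energy shifts by -0.7 kcal/mol, the hydrogen member's by -0.2 kcal/mol; the difference between the two changes by 0.5 kcal/mol, from +11.2 kcal/mol to +11.7 kcal/mol.

For 865 pairs from 961 reactions of the class, a pair's difference changes by a median of 0.3 kcal/mol, against 0.4 kcal/mol for a reaction energy alone, both as sizes; in eight pairs out of ten the change is 0.7 kcal/mol or less; a lower member can be named in the gas phase in 624 pairs: in the conductor-like model of toluene the same member is lower in 589, the other in none, and the call is too close in 35; this pair was itself counted.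

If a further pair from the class is to be judged, no correction is applied: the difference in the gas phase is taken over in the conductor-like model of toluene, and eight times out of ten that misses by 0.7 kcal/mol or less; the ranking is kept in 589 of 624 ranked pairs; single reaction energies are shifted more, but less than twice as much: 0.4 kcal/mol against 0.3 kcal/mol in the median; what is measured is the change of medium, not the error of the continuum model.

For this pair the rule is off by 0.5 kcal/mol, a miss within the 0.7 kcal/mol that covers eight pairs in ten; the chloro member stays the lower member, in the gas phase and in the conductor-like model of toluene.

How often such an estimate holds was counted on some computed cases of the class; for further cases it may hold less often.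

On the same geometries the more reliable ωB97M-V/def2-TZVP gives gas-phase reaction energies of -63.7 kcal/mol for the chloro member and -51.3 kcal/mol for the hydrogen member.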